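Start with the substituents on the ring of `CCC[C:9]1=[C:1](C)[CH2:8][N:7]=[N:3][CH2:2]1`. A propyl group sits on C9 and a methyl group on C1, and these two carbons carry the carbon-carbon double bond of the ring. Next to C1 stands C8, next to C9 stands C2; both are methylene carbons with two hydrogens and no other group. C8 is bonded to N7, C2 to N3, and N7 and N3 are joined by a double bond. That closes a six-membered ring: C9, C1, C8, N7, N3, C2. The two sides of the ring differ in one thing, propyl on one side and methyl on the other. Neither nitrogen bears a hydrogen.

The step as drawn is `CCC[C:9]1=[C:1](C)[CH2:8][N:7]=[N:3][CH2:2]1>>CCC[C:9]([C:1](C)=[CH2:8])=[CH2:2].[N:7]#[N:3]`. Read across the arrow: C8-N7 breaks and C2-N3 breaks, so the ring opens and N7 and N3 leave as `[N:7]#[N:3]`. N3-N7 rises to a triple bond. The carbons stay in one chain of four, C8, C1, C9, C2, and that chain is the diene `[CH2:8]=[C:1](C)[C:9](=[CH2:2])CCC`. C8-C1 rises to a double bond, C9-C2 rises to a double bond, and C1-C9 drops to a single bond. No hydrogen moves, and no atom gains a new neighbour: C8 and C2 become the methylene ends of the diene, and the propyl and methyl groups stay on C9 and C1, the two inner carbons. Two bonds break, and all the other changes are changes of bond order.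

How high is the barrier to this loss of the nitrogen molecule?

No structure was relaxed in a solvent: each number there rests on single points at the gas-phase geometries and is set against the gas phase; energies are electronic, at B3LYP-D3(BJ)/def2-SVP, the barrier counted from the minimum at the reactant end of the path; 0.5 kcal/mol or less counts as about the same. The calculation finds a barrier of 12.0 kcal/mol in the gas phase. In acetonitrile the conductor-like model raises the barrier by 2.2 kcal/mol and SMD raises it by 3.0 kcal/mol. C8 and C2 are the two carbons that give up a bond to nitrogen. In toluene the conductor-like model raises the barrier by 1.2 kcal/mol and SMD raises it by 1.8 kcal/mol. Acetonitrile leaves the barrier 1.0 kcal/mol above where toluene leaves it, both in the conductor-like model. N7 and N3 are the two atoms that end up in the nitrogen molecule. Charges are IAO charges. The labelled atoms are the carbons C1, C2, C8 and C9 and the nitrogens N3 and N7; at them C8-N7 and C2-N3 break, C8-C1 and C9-C2 each rise to a double bond, C1-C9 drops to a single bond and N3-N7 rises to a triple bond. The labelled atoms bear about as much charge, whatever its sign, at the transition state as at the reactant end of the path. In every 100 steps computed alike whose labelled atoms bear about as much charge, signs aside, at the transition state, acetonitrile in the conductor-like model lowers the barrier in 51, raises it in 16 and leaves it about the same in 33: this step belongs to the 16 with the higher barrier; in SMD acetonitrile raises this step's barrier.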